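`Fc1ccccc1/[N:7]=[CH:3]/[O:1][c:2]1ccccc1>>Fc1ccccc1[N:7]([CH:3]=[O:1])[c:2]1ccccc1`

`COC/[N:7]=[CH:3]/[O:1][c:2]1ccccc1>>COC[N:7]([CH:3]=[O:1])[c:2]1ccccc1`

The two reactions drawn here belong to one class: read from left to right, each is a Chapman rearrangement.

What stays the same in both reactions is the reacting core. Each reactant is a phenyl formimidate: an unsubstituted phenyl ring is bound through its carbon C2 to the oxygen O1, and O1 is bound to C3, which bears one hydrogen and a double bond to the nitrogen N7. In both reactions C2-N7 forms and C2-O1 breaks, so the phenyl ring passes from oxygen to nitrogen. Across the same change, O1-C3 rises to a double bond and C3-N7 drops to a single bond. The one group that differs stands on N7, an atom of the new bond C2-N7. In the 2-fluorophenyl member, N7 is bound to a benzene ring whose fluorine occupies the ring position adjacent to the carbon attached to N7. In the methoxymethyl member, N7 is bound to a methylene carbon, which carries the oxygen of a methoxy group. No bond inside either group forms or breaks. Each product is a formamide in which C3 is a carbonyl carbon, with O1 as its oxygen and its hydrogen retained. N7 there carries C3, the migrated phenyl ring and the varied group: the product of the 2-fluorophenyl member has two different aryl rings on nitrogen, and that of the methoxymethyl member has one aryl ring and the ether chain.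

The two barriers have one kind of zero: the reactant at its lowest located minimum; the level B3LYP-D3(BJ)/def2-SVP and the gas phase hold for every barrier here; which barrier is the lower is said only for gaps over 1.0 kcal/mol; no structure is optimised anew for the other kind of energy: geometries and harmonic frequencies are those of B3LYP-D3(BJ)/def2-SVP; for the free energies every molecule counts as an ideal gas at 1 atm and 298.15 K.

The barriers in electronic energy are 43.1 kcal/mol for the 2-fluorophenyl member and 44.8 kcal/mol for the methoxymethyl member; the gap is 1.7 kcal/mol, and the lower barrier is the 2-fluorophenyl member's.

In free energy, the 2-fluorophenyl member has a barrier of 42.6 kcal/mol and the methoxymethyl member one of 44.0 kcal/mol, a gap of 1.4 kcal/mol with the 2-fluorophenyl member as the lower.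

The barriers move by -0.5 kcal/mol for the 2-fluorophenyl member and by -0.8 kcal/mol for the methoxymethyl member between electronic energy and free energy; the methoxymethyl member's barrier less the 2-fluorophenyl member's makes a gap of +1.7 kcal/mol before the change and of +1.4 kcal/mol after, a move of 0.3 kcal/mol.

Among 178 counted pairs that 132 reactions of the class form, the same change of the kind of energy moves a barrier by 1.0 kcal/mol in the median and a pair's gap by 0.5 kcal/mol, sizes without sign; eight of ten gaps move by 0.9 kcal/mol or less; of the 99 pairs whose gap is called in electronic energy, the order is kept in free energy by 79, turned round by none and too close to call for 20; the count holds this pair too.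

Where a further pair of the class comes in, the gap in free energy is estimated as the gap in electronic energy, plus or minus 0.9 kcal/mol in eight cases of ten; a single barrier is another matter: its median move, 1.0 kcal/mol, is at least twice the gap's, 0.5 kcal/mol; what is counted is how the change of the kind of energy carries through a pair, not the error of the harmonic treatment.

With 0.3 kcal/mol, the move of this pair's gap lies within the 0.9 kcal/mol that eight of ten keep; and the order stands: the lower barrier is the 2-fluorophenyl member's in electronic energy and in free energy.

How often such an estimate holds was counted on some computed cases of the class; for further cases it may hold less often.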